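Two reactions stand side by side in this case: the 4-(methoxycarbonyl)phenyl member, `COC(=O)c1ccc(S[C:8]([O:5][CH2:2][CH:1]=[CH2:4])=[S:9])cc1>>COC(=O)c1ccc(S[C:8](=[O:5])[S:9][CH2:4][CH:1]=[CH2:2])cc1`, and the pentafluorophenyl member, `Fc1c(F)c(F)c(S[C:8]([O:5][CH2:2][CH:1]=[CH2:4])=[S:9])c(F)c1F>>Fc1c(F)c(F)c(S[C:8](=[O:5])[S:9][CH2:4][CH:1]=[CH2:2])c(F)c1F`. As drawn, from left to right, either reaction is a [3,3] rearrangement of an O-allylic thiono compound to the S-allylic thiolo compound, drawn as one step.

One thing separates the two structures: the aryl ring on sulfur. In the 4-(methoxycarbonyl)phenyl member, that ring carries a methyl ester group para to the sulfur and hydrogen on its other four free positions; in the pentafluorophenyl member, fluorine stands on all five free positions. The rest of the drawing is common to both. Each reactant is built around C8, which has a double bond to S9, a single bond to O5 and a single bond to the sulfur of the aryl group. O5 carries an allyl chain: the methylene carbon C2 is joined to C1, and C1 is double-bonded to the terminal carbon C4. In both reactions, the new bond S9-C4 forms and O5-C2 breaks. C8-O5 rises to a double bond, S9-C8 drops to a single bond, C2-C1 rises to a double bond and C1-C4 drops to a single bond. S9, C8, O5, C2, C1 and C4 make up the ring of six atoms in which these changes take place. The varied aryl ring stands outside that ring, attached through the sulfur on C8, and no bond of that sulfur is made or broken. Each product has C8 as a carbonyl carbon bearing O5, the aryl sulfur and S9; S9 carries the allyl chain through C4, and C2 is the terminal methylene carbon.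

The geometries come from the gas phase for both media; electronic energy and the level B3LYP-D3(BJ)/def2-SVP apply to every barrier here; a barrier means, for both members, the height above the reactant at its lowest located minimum; no lower barrier is named where the two lie within 1.0 kcal/mol. Each member's transition state is a boat; the chair paths are not compared here. The barriers in the gas phase are 25.7 kcal/mol for the 4-(methoxycarbonyl)phenyl member and 22.4 kcal/mol for the pentafluorophenyl member; the gap is 3.3 kcal/mol, and the lower barrier is the pentafluorophenyl member's. For the 4-(methoxycarbonyl)phenyl member the barrier in a conductor-like polarizable continuum model of toluene is 24.5 kcal/mol, for the pentafluorophenyl member it is 21.4 kcal/mol; between the two lies a gap of 3.1 kcal/mol, the pentafluorophenyl member being the lower. Going from the gas phase to the conductor-like model of toluene, the barrier of the 4-(methoxycarbonyl)phenyl member moves by -1.2 kcal/mol, that of the pentafluorophenyl member by -1.0 kcal/mol; with its sign, as the pentafluorophenyl member's barrier less the 4-(methoxycarbonyl)phenyl member's, the gap reads -3.3 kcal/mol and then -3.1 kcal/mol: a move of 0.2 kcal/mol. For the 155 pairs counted in this class, which 135 reactions make up, the median size of a barrier's move is 0.9 kcal/mol, that of a gap's move 0.3 kcal/mol; 0.7 kcal/mol or less is the move of eight gaps in ten; among the 83 pairs with a called gap in the gas phase the order is the same in the conductor-like model of toluene for 76, the other way round for none and too close to call for 7; this pair is one of those counted. For a further pair of this class, the estimate of the gap in the conductor-like model of toluene is the gap in the gas phase, to within 0.7 kcal/mol in eight cases of ten; against a gap's 0.3 kcal/mol, a barrier's own median move is 0.9 kcal/mol: twice as much or more; what is counted is what the change of medium does to a pair's gap, not the error of the continuum model. For this pair the gap's move is 0.2 kcal/mol: within the 0.7 kcal/mol that covers eight cases of ten; and the order stands: the lower barrier is the pentafluorophenyl member's in the gas phase and in the conductor-like model of toluene.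

How often such an estimate holds was counted on some computed cases of the class; for further cases it may hold less often.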